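Question: when the oxaziridine `C[CH:9]1[O:1][N:2]1C(=O)O` opens to the nitrone `C/C=[N+](\[O-])C(=O)O`, how high is the barrier, how long is the breaking bond at the saddle point, and where on the path does that saddle point lie?

The forecaster thought at once of a ring opening in which nothing new is joined. In the drawn reactant, C9, O1 and N2 make up a three-membered ring; C9 carries a methyl group and N2 a carboxylic acid group. In the drawn product the ring is gone. C9-O1 breaks, C9-N2 rises to a double bond, and O1 stays on N2 with a formal negative charge while N2 takes the formal positive one. The forecaster reasoned that the look of the transition state would depend on the stretch of the carbon-oxygen bond and on the flattening of the methyl-bearing carbon.

On the barrier, the forecaster argued that the small ring should make the cleavage cheaper. Against this, it reasoned that a charge-separated product without a surrounding medium would be costly. The forecaster judged that the acid group would pull electron density from a nitrogen that has to become positive, and that this should raise the energy of the transition state and of the product. The methyl group was expected to help as a weak donor only. The forecaster assumed that the acid group would leave the ring bonds of the reactant without special polarity, so that the carbon-oxygen bond should have no weakness to start from. The barrier was therefore expected to exceed that of an oxaziridine with hydrogen or an alkyl group on nitrogen.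

On the position, the forecaster inferred that a product with no great gain in energy, reached over such a barrier, should go with a saddle point midway along the path. It pictured the carbon-oxygen bond stretched, the carbon partly flattened, and expected the oxygen to be still short of the plane of the nitrone.

Now the calculation, beginning with geometry. The path has a single stage. The optimised structures show C9-O1 measuring 1.41 Å at the reactant end of the path and C9-O1 measuring 1.99 Å at the transition state. On this distance, the forecast of 1.95 Å for C9-O1 came out 0.04 Å too short, which counts as a hit.

The energies need a convention: unless something else is named, an energy here is an electronic energy at ωB97M-V/def2-TZVP on geometries from B3LYP-D3(BJ)/def2-SVP in the gas phase, and a barrier is counted from the minimum at the reactant end of the path. With the two other functionals, the climb comes out as a barrier of 37.2 kcal/mol in electronic energy above the minimum at the reactant end of the path at B3LYP-D3(BJ)/def2-SVP in the gas phase. The second of them gives a barrier of 44.8 kcal/mol in electronic energy above the minimum at the reactant end of the path at M06-2X/def2-TZVP//B3LYP-D3(BJ)/def2-SVP in the gas phase. The reference value is a barrier of 41.8 kcal/mol in electronic energy above the minimum at the reactant end of the path at ωB97M-V/def2-TZVP//B3LYP-D3(BJ)/def2-SVP in the gas phase. The blind forecast of 36.0 kcal/mol for the barrier in electronic energy above the minimum at the reactant end of the path at ωB97M-V/def2-TZVP//B3LYP-D3(BJ)/def2-SVP in the gas phase came out 5.8 kcal/mol too low. Across the whole step the calculation finds a reaction energy in electronic energy between the minima at the two ends of the path at ωB97M-V/def2-TZVP//B3LYP-D3(BJ)/def2-SVP in the gas phase that comes to -1.4 kcal/mol.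

What remains is how the electrons are distributed at the saddle point; here charges are IAO charges and bond orders are Wiberg bond orders in the IAO basis, at B3LYP-D3(BJ)/def2-SVP. The ring oxygen appears as O1 with a charge of -0.32 e at the reactant end of the path and as O1 with a charge of -0.47 e at the transition state. The carbon appears as C9 with a charge of 0.21 e at the reactant end of the path and as C9 with a charge of 0.19 e at the transition state. The three ring bonds at the saddle point are C9-O1 with a bond order of 0.50, C9-N2 with a bond order of 1.25 and N2-O1 with a bond order of 1.02. As a share of the way, C9-O1 stands at 77% of its change in bond order. Regarding the place of the saddle point on the path, the blind forecast that the transition state would be central does not hold: the transition state is late.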